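Which bonds have to be made and broken in `COC(C[C:7]#[CH:4])OC.C[BH:3]C>>COC(C/[CH:7]=[CH:4]/[B:3](C)C)OC`?

Two bonds have to be made, C4-B3 and C7-H3, and one has to be broken, B3-H3. As drawn, from left to right, this step is a hydroboration of an alkyne by a free monomeric borane, boron and hydrogen adding to one side over four centres. On the left stands the alkyne `[CH:4]#[C:7]CC(OC)OC`, with a carbon-carbon triple bond between C4 and C7. C4 is the end of the chain and carries one hydrogen. C7 carries a methylene group, and that methylene group is joined to an acetal carbon, which bears two methoxy groups and one hydrogen. Beside the alkyne stands the borane `C[BH:3]C`, whose boron B3 bears two methyl groups and H3. On the right there is one molecule, the alkenylborane `COC(C/[CH:7]=[CH:4]/[B:3](C)C)OC`. H3 passes from B3 to C7, the inner carbon of the alkyne unit, and B3 with its two methyl groups is bonded to the terminal carbon C4. C4 now bears B3 and one hydrogen, while C7 bears the former H3 and the methylene group. Between them, C4-C7 is drawn as a double bond in the product. Across that double bond, as drawn, B3 and the methylene group stand on opposite sides.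

A reaction energy is the difference between the separate, relaxed molecules of the two sides; one set of geometries, optimised at B3LYP-D3(BJ)/def2-SVP, serves both levels; electronic energies in the gas phase are used throughout. At M06-2X/def2-TZVP this step's reaction energy is -48.8 kcal/mol; at ωB97M-V/def2-TZVP it is -50.8 kcal/mol, a shift of -2.0 kcal/mol. In this class, with 104 steps counted, the same change of level shifts the reaction energy by -1.9 kcal/mol in the median, by -2.3 kcal/mol to -1.4 kcal/mol in eight of ten; among those counted, this step lies inside that span. As to a further step of the class, the class's rule gives its reaction energy at ωB97M-V/def2-TZVP as the one at M06-2X/def2-TZVP less 1.9 kcal/mol; the margin is 0.5 kcal/mol (how far the span above reaches from its median); the margin tells how well the one level can stand in for the other in this class, not how accurate either is. On this step: -48.8 kcal/mol less 1.9 kcal/mol gives -50.7 kcal/mol; the calculation at ωB97M-V/def2-TZVP has -50.8 kcal/mol; 0.1 kcal/mol apart, inside the margin.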